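Take a look at the reaction as drawn, and we will go through it atom by atom: `c1csc([C:1]#[CH:5])c1.C1CO[BH:3]O1>>c1csc([C:1](=[CH2:5])[B:3]2OCCO2)c1`. What sits on the reacting atoms? C1 is one end of the carbon-carbon triple bond, and it carries the thiophene ring, joined through the ring carbon next to sulfur. C5 is the other end, and its only substituent is one hydrogen. And the partner? B3 bears H3 and two oxygens, and a two-carbon bridge ties those oxygens to each other.

Now read across to the right side. Where does boron end up? On C1, beside the sulfur ring. Where does H3 end up? On C5, which now carries two hydrogens. So C1-B3 forms, C5-H3 forms and B3-H3 breaks, and C1-C5 is drawn double on the right where it was drawn triple on the left. The step drawn here, read from left to right, is a hydroboration of an alkyne by a free monomeric borane, boron and hydrogen adding to one side over four centres.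

The saddle point and the minima on both sides were optimised at B3LYP-D3(BJ)/def2-SVP, and every other level you meet today is a single point on those geometries. Two questions stand open for you. What does each of the other levels do to the barrier? And how high is the barrier at each of them? One convention comes first. Here the level is B3LYP-D3(BJ)/def2-SVP in the gas phase, energies are told in electronic energy and a barrier is measured from the separated molecules, save where something else is named.

Take the shifts in turn, beginning with the level whose basis set is the geometry's own. Going from B3LYP-D3(BJ)/def2-SVP to PBE0-D3(BJ)/def2-SVP//B3LYP-D3(BJ)/def2-SVP, in electronic energy in the gas phase, lowers the barrier, counted from the separated molecules, by 6.4 kcal/mol. Now you change functional and basis set in one move. Going from B3LYP-D3(BJ)/def2-SVP to M06-2X/6-311+G(d,p)//B3LYP-D3(BJ)/def2-SVP, in electronic energy in the gas phase, raises the barrier, counted from the separated molecules, by 3.2 kcal/mol. And the remaining level? Going from B3LYP-D3(BJ)/def2-SVP to ωB97M-V/def2-TZVP//B3LYP-D3(BJ)/def2-SVP, in electronic energy in the gas phase, raises the barrier, counted from the separated molecules, by 3.4 kcal/mol.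

So how high is the barrier itself? Your reference point is a 30.4 kcal/mol barrier above the separated molecules, in electronic energy at B3LYP-D3(BJ)/def2-SVP in the gas phase. In the order of the shifts, the calculation gives a 24.0 kcal/mol barrier above the separated molecules, in electronic energy at PBE0-D3(BJ)/def2-SVP//B3LYP-D3(BJ)/def2-SVP in the gas phase. The next line on your notes is a 33.6 kcal/mol barrier above the separated molecules, in electronic energy at M06-2X/6-311+G(d,p)//B3LYP-D3(BJ)/def2-SVP in the gas phase. The remaining line is a 33.8 kcal/mol barrier above the separated molecules, in electronic energy at ωB97M-V/def2-TZVP//B3LYP-D3(BJ)/def2-SVP in the gas phase.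

Now the two ends of the step: what separates the starting molecules from the product? Your reference point here is a reaction energy that comes to -52.7 kcal/mol between the separate, relaxed molecules of the two sides, in electronic energy at B3LYP-D3(BJ)/def2-SVP in the gas phase. Keep the same order, and you write down a reaction energy that comes to -57.4 kcal/mol between the separate, relaxed molecules of the two sides, in electronic energy at PBE0-D3(BJ)/def2-SVP//B3LYP-D3(BJ)/def2-SVP in the gas phase. Then comes a reaction energy that comes to -48.9 kcal/mol between the separate, relaxed molecules of the two sides, in electronic energy at M06-2X/6-311+G(d,p)//B3LYP-D3(BJ)/def2-SVP in the gas phase. You close with a reaction energy that comes to -49.1 kcal/mol between the separate, relaxed molecules of the two sides, in electronic energy at ωB97M-V/def2-TZVP//B3LYP-D3(BJ)/def2-SVP in the gas phase.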